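On seeing `[H]/[N:4]=[CH:3]\[C:7](O)=[C:8](\C)O` next to `C[C@@:8]1(O)[NH:4][CH:3]=[C:7]1O`, the forecaster thought of a four-electron ring closure of a conjugated chain. The drawn structures show what has to happen. The imine nitrogen N4 sits at one end of the chain N4, C3, C7, C8, and the carbon C8, which bears a methyl group and a hydroxyl group, sits at the other. The bond C8-N4 forms. The product is a four-membered ring with N4 still carrying its hydrogen.

How costly should this closure be? The forecaster reasoned that two conjugated double bonds would be traded for one double bond, one new single bond and a small ring. It reasoned that the product would therefore lie above the reactant in energy. The forecaster judged that the hydroxyl group on C8 would push electron density into the enol double bond, so that C8 should be a poor partner for the nitrogen lone pair. The forecaster expected the barrier to be that of a thermal ring closure which has to pay for the small ring and for the conjugation given up.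

What should the transition state look like? The forecaster argued that an energy-consuming closure should have a saddle point close to the product. It expected the carbon-nitrogen contact there to be shorter than is usual for such closures, though still longer than a finished bond. The transition state was accordingly guessed to be late.

Now the calculation, beginning with the geometry. In the transition state the reacting atoms form a ring of four atoms, and along the path the bonds change in one stage. The optimised saddle point has a C8-N4 distance of 2.23 Å at the transition state, set against a C8-N4 distance of 1.52 Å at the product end of the path. On this length, the blind forecast of 2.00 Å for C8-N4 at the transition state was 0.23 Å too short.

How far have the bonds come at that point? A word on terms is needed here: by bond order is meant the Wiberg bond order in the IAO basis, by charge the IAO charge, at B3LYP-D3(BJ)/def2-SVP. The new contact shows a bond order of 0.50 for C8-N4 at the transition state, and the ring's other three bonds stand at a bond order of 1.12 for C7-C8, a bond order of 1.60 for C7-C3 and a bond order of 1.27 for C3-N4. Counted against the finished bond, C8-N4 has covered 50% of the way to its product bond order. As for where the saddle point lies on the path, the blind forecast that the transition state would be late does not hold: this is a central transition state.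

What do the two ends of the new bond carry? C8 goes from a charge of 0.22 e on C8 at the reactant end of the path to a charge of 0.27 e on C8 at the transition state. For the nitrogen the calculation finds a charge of -0.44 e on N4 at the reactant end of the path and a charge of -0.51 e on N4 at the transition state.

How high does the path run? The convention comes first: unless something else is named, an energy here is an electronic energy at ωB97M-V/def2-TZVP on geometries from B3LYP-D3(BJ)/def2-SVP in the gas phase, and a barrier is counted from the minimum at the reactant end of the path. Between the two minima the computed profile has a reaction energy in electronic energy between the minima at the two ends of the path at ωB97M-V/def2-TZVP//B3LYP-D3(BJ)/def2-SVP in the gas phase that comes to 13.2 kcal/mol. Across the three functionals, the barrier in electronic energy above the minimum at the reactant end of the path in the gas phase, always with the saddle point and the minima on both sides as optimised at B3LYP-D3(BJ)/def2-SVP, comes to 54.5 kcal/mol at B3LYP-D3(BJ)/def2-SVP, 56.9 kcal/mol at M06-2X/def2-TZVP and 54.9 kcal/mol at ωB97M-V/def2-TZVP. The blind forecast of 42.0 kcal/mol for the barrier in electronic energy above the minimum at the reactant end of the path at ωB97M-V/def2-TZVP//B3LYP-D3(BJ)/def2-SVP in the gas phase was 12.9 kcal/mol too low.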